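Notes to self on what "the barrier" of this cycloaddition means. Start with the structures. The diene `Cl[C:1]1=[CH:5][CH:4]=[CH:9]C1` is a five-membered ring whose four diene carbons are C1, C5, C4 and C9; C1 carries the chlorine, C9 only a hydrogen, and one methylene group closes the ring. The dienophile `[CH2:8]=[CH:7]C(N)=O` has the primary amide group on C7 and a bare methylene end at C8. C1-C8 forms and C9-C7 forms, which gives `NC(=O)[C@H]1C[C@]2(Cl)C=C[C@H]1C2` with the chlorine at a bridgehead. The reacting atoms make a ring of six atoms at the saddle point, in the exo shape, with the amide carbonyl group s-cis to the C7-C8 double bond.

From the structures alone, the forecaster reasoned that the amide group makes the alkene a willing partner for the diene. It reasoned that the chlorine on C1 should pull electron density out of the diene and should hamper the approach of C8. The forecaster thought that the effect would stay limited, since the amide-bearing C7 goes to the unsubstituted C9. The barrier was expected to lie somewhat above that of the parent diene. For the reaction energy, the forecaster argued that two pi bonds traded for two sigma bonds should release plenty of energy, and that a bridgehead chlorine should cost little.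

Convention before any number: unless something else is named, an energy here is an electronic energy at ωB97M-V/def2-TZVP on geometries from B3LYP-D3(BJ)/def2-SVP in the gas phase, and a barrier is counted from the separated molecules. The calculation finds a barrier in electronic energy above the separated molecules at ωB97M-V/def2-TZVP//B3LYP-D3(BJ)/def2-SVP in the gas phase that comes to 13.3 kcal/mol. On the barrier height, the blind forecast of 17.5 kcal/mol for the barrier in electronic energy above the separated molecules at ωB97M-V/def2-TZVP//B3LYP-D3(BJ)/def2-SVP in the gas phase lies 4.2 kcal/mol over the calculated value. The blind forecast of -27.0 kcal/mol for the reaction energy in electronic energy between the separate, relaxed molecules of the two sides at ωB97M-V/def2-TZVP//B3LYP-D3(BJ)/def2-SVP in the gas phase lies 5.5 kcal/mol over the calculated value.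

Now the kinds of energy. Zero-point energy is the vibrational energy that a molecule keeps even in its lowest vibrational state. With it included, the same saddle point has a barrier in electronic energy with zero-point energy above the separated molecules at ωB97M-V/def2-TZVP//B3LYP-D3(BJ)/def2-SVP in the gas phase that comes to 15.3 kcal/mol. Next in line is a barrier in enthalpy above the separated molecules at ωB97M-V/def2-TZVP//B3LYP-D3(BJ)/def2-SVP in the gas phase that comes to 14.4 kcal/mol. The harmonic free energy yields a barrier in free energy (harmonic, 1 atm) above the separated molecules at ωB97M-V/def2-TZVP//B3LYP-D3(BJ)/def2-SVP in the gas phase that comes to 28.9 kcal/mol. Treating the low modes differently leads to a barrier in free energy (low modes after Grimme, 1 atm) above the separated molecules at ωB97M-V/def2-TZVP//B3LYP-D3(BJ)/def2-SVP in the gas phase that comes to 29.2 kcal/mol. Changing the standard state leaves a barrier in free energy (low modes after Grimme, 1 M) above the separated molecules at ωB97M-V/def2-TZVP//B3LYP-D3(BJ)/def2-SVP in the gas phase that comes to 27.3 kcal/mol.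

Then the levels, same geometries: with the saddle point and the minima on both sides kept as optimised at B3LYP-D3(BJ)/def2-SVP, the barrier in electronic energy above the separated molecules in the gas phase comes to 7.3 kcal/mol at B3LYP-D3(BJ)/def2-SVP, 13.0 kcal/mol at M06-2X/def2-TZVP, 11.7 kcal/mol at ωB97X-D/def2-SVP and 13.3 kcal/mol at ωB97M-V/def2-TZVP. As shifts, set against B3LYP-D3(BJ)/def2-SVP, M06-2X/def2-TZVP//B3LYP-D3(BJ)/def2-SVP raises the barrier, counted from the separated molecules, by 5.7 kcal/mol, both in electronic energy in the gas phase, and set against B3LYP-D3(BJ)/def2-SVP, ωB97X-D/def2-SVP//B3LYP-D3(BJ)/def2-SVP raises the barrier, counted from the separated molecules, by 4.4 kcal/mol, both in electronic energy in the gas phase.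

Solvent comes at the end. Going from the gas phase to the SMD (solvation model based on density) continuum model of toluene at B3LYP-D3(BJ)/def2-SVP, in electronic energy, raises the barrier, counted from the separated molecules, by 1.7 kcal/mol. Going from the gas phase to the SMD (solvation model based on density) continuum model of acetonitrile at B3LYP-D3(BJ)/def2-SVP, in electronic energy, raises the barrier, counted from the separated molecules, by 2.1 kcal/mol.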